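In `COC(OC)[N+:8]([B-:2](Cl)(Cl)[CH2:9][CH:7]=[CH2:3])=[CH2:4]>>COC(OC)[N:8]([B:2](Cl)Cl)[CH2:4][CH2:3][CH:7]=[CH2:9]` the bond to be made is C3-C4 and the bond to be broken is C9-B2. As drawn, from left to right, this step is a transfer of the allyl group from boron to the imine carbon within the adduct of an allylborane with an imine, over a ring of six, giving an aminoborane. The reactant, `[CH2:3]=[CH:7][CH2:9][B-:2](Cl)(Cl)[N+:8](=[CH2:4])C(OC)OC`, carries a formal positive charge on N8 and a formal negative charge on B2, and a single bond joins these two atoms. B2 bears two chlorine atoms and the allyl group, attached through its methylene carbon C9; within that group C9 is bonded to C7, and C7 is double-bonded to the terminal carbon C3. N8 bears the dimethoxymethyl group and is double-bonded to the methylene carbon C4. Across the step, C7-C9 rises to a double bond, C3-C7 drops to a single bond and N8-C4 drops to a single bond. In the product, `[CH2:9]=[CH:7][CH2:3][CH2:4][N:8]([B:2](Cl)Cl)C(OC)OC`, the formal charges are gone; the allyl group now stands on C4, bound through C3, with C9 as its free methylene end, and B2 bears only N8 and the two chlorine atoms. Gas phase, electronic energies, barriers from the reactant at its lowest located minimum; the geometries come from B3LYP-D3(BJ)/def2-SVP. This step's numbers are for its boat transition state. 15.5 kcal/mol at M06-2X/def2-TZVP, 15.6 kcal/mol at ωB97M-V/def2-TZVP: this step's barrier moves by +0.1 kcal/mol between the two. Computed alike, 192 steps of its class show a median move of +0.9 kcal/mol; eight of ten are found in the span from +0.5 kcal/mol to +1.2 kcal/mol: this step lies under the lower end of that span. For a next step computed alike expect the barrier at ωB97M-V/def2-TZVP within 0.4 kcal/mol of its barrier at M06-2X/def2-TZVP plus the class's median: of the steps counted, eight of ten or more bear that out. The bare distance between this step's two barriers is 0.1 kcal/mol; the sum with the median, 16.4 kcal/mol, is 0.8 kcal/mol off, outside the allowance; on this step the median added makes the miss larger, not smaller. This step belongs to the 192 steps counted.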